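The dimethoxymethyl member: `[CH3:7][OH:3].COC(C[CH:6]=[O:8])OC>>[CH2:7]=[O:3].COC(C[CH2:6][OH:8])OC`. The fluoro member: `[CH3:7][OH:3].FC[CH:6]=[O:8]>>[CH2:7]=[O:3].FC[CH2:6][OH:8]`. Read from left to right, both reactions drawn here are of one class: each is an uncatalysed transfer of two hydrogens from an alcohol to a carbonyl group.

The dimethoxymethyl member and the fluoro member share one alcohol, methanol, and each has an aldehyde as its carbonyl partner. In methanol, C7 is the carbon, O3 is the oxygen attached to it, H7 is one of the hydrogens on C7, and H3 is the hydrogen on O3. In each aldehyde, C6 is the carbonyl carbon and O8 its oxygen. The drawn bond changes are the same in both reactions: H7-C7 and O3-H3 break, while H7-C6 and H3-O8 form. C7-O3 rises to a double bond, and C6-O8 drops to a single bond. C6 is attached to a methylene carbon in both aldehydes, and that carbon neither gains nor loses a bond. The one changed group stands on this methylene carbon, next to C6: a dimethoxymethyl group in the dimethoxymethyl member, a fluorine atom in the fluoro member. Both reactions give formaldehyde, with C7 and O3 as its carbonyl group, and a primary alcohol with O8 as its hydroxyl oxygen. That alcohol is fluoroethanol in the fluoro member; in the dimethoxymethyl member it is a propanol with two methoxy groups on its end carbon.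

One set of geometries, from B3LYP-D3(BJ)/def2-SVP, serves both levels; the barriers are told in electronic energy, in the gas phase; the zero of both barriers is the separated molecules; which barrier is the lower is said only for gaps over 1.0 kcal/mol. The dimethoxymethyl member comes to a barrier of 23.7 kcal/mol at B3LYP/def2-SVP, the fluoro member to one of 22.9 kcal/mol; the gap, 0.8 kcal/mol, is too close to call. At B3LYP-D3(BJ)/def2-SVP the barrier is 18.5 kcal/mol for the dimethoxymethyl member and 19.6 kcal/mol for the fluoro member: the two lie 1.1 kcal/mol apart, and the dimethoxymethyl member has the lower barrier. With the change of level the dimethoxymethyl member's barrier moves by -5.2 kcal/mol and the fluoro member's by -3.3 kcal/mol; taken as the fluoro member's barrier less the dimethoxymethyl member's, the gap is -0.8 kcal/mol at B3LYP/def2-SVP and +1.1 kcal/mol at B3LYP-D3(BJ)/def2-SVP, a move of 1.9 kcal/mol. For the 250 pairs counted in this class, which 226 reactions make up, a single barrier moves by a median of 5.2 kcal/mol, the gap of a pair by a median of 0.6 kcal/mol, signs left aside; eight of ten gaps keep within 1.2 kcal/mol; the order that is called at B3LYP/def2-SVP, in 144 pairs, stands at B3LYP-D3(BJ)/def2-SVP in 111, is turned round in none and is too close to call in 33; this pair is one of those counted. As for a further pair of this class, take the gap at B3LYP/def2-SVP as the estimate of the gap at B3LYP-D3(BJ)/def2-SVP, usually to within 1.2 kcal/mol; the barriers themselves move at least twice as far: 5.2 kcal/mol in the median against 0.6 kcal/mol; how true either level is lies outside these numbers. Worked on this pair: a move of 1.9 kcal/mol, beyond the 1.2 kcal/mol that eight of ten keep; at B3LYP/def2-SVP the two are too close to call; at B3LYP-D3(BJ)/def2-SVP the dimethoxymethyl member has the lower barrier.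

How often such an estimate holds was counted on some computed cases of the class; for further cases it may hold less often.

B3LYP-D3(BJ)/def2-SVP puts the barriers too low: on the same geometries ωB97M-V/def2-TZVP gives 28.8 kcal/mol for the dimethoxymethyl member and 29.0 kcal/mol for the fluoro member.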